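I start at the reactant end of the path, with the drawing. The reaction is `COC(=O)[CH:9]=[N+:5]=[N-:3].C/[N:2]=[CH:6]/CCC#N>>COC(=O)[C@H:9]1[N:5]=[N:3][N:2](C)[C@H:6]1CCC#N`. The step drawn here, read from left to right, is a 1,3-dipolar cycloaddition of a diazo compound to an imine.

I read the left side. C9 carries one hydrogen and the ester group. C9 is double-bonded to N5, and N5 is double-bonded to N3. N5 carries the formal plus charge, N3 the formal minus charge. That is the diazo molecule. The other molecule is the imine. N2 carries a methyl group and is double-bonded to C6. C6 carries one hydrogen and a chain of two methylene groups that ends in the cyano group.

Now the right side. C9, N5, N3, N2 and C6 stand in one ring, so the product holds a ring of five atoms. The ring takes C9, N5 and N3 from the diazo molecule and C6 and N2 from the imine. C9-C6 is a new bond. N3-N2 is a new bond. So two bonds form. C9-N5 drops to a single bond. C6-N2 drops to a single bond. N5 and N3 stay double-bonded in the drawing. N2 ends up bonded to N3, C6 and its methyl carbon. The formal charges are gone on the right. I commit to that reading of the structures.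

I look next at the path itself, and I need two conventions for it. Barriers are counted from the complex of the two partners; unless something else is named they are given in electronic energy, in the gas phase, at B3LYP-D3(BJ)/def2-SVP. The bond orders are of Wiberg's kind, in the IAO basis.

The atoms to watch are C9 with C6 and N3 with N2, and at 4% of the stretch of the path in which the bonds change the electronic energy at B3LYP-D3(BJ)/def2-SVP in the gas phase is 17.4 kcal/mol above the complex of the two partners, with C9-C6 at 2.54 Å (bond order 0.08), N3-N2 at 2.50 Å (0.05).

Where does the transition state lie? The transition state comes at 38% of the stretch of the path in which the bonds change.

How high does the path stand there? The climb comes out as a barrier in electronic energy above the complex of the two partners at B3LYP-D3(BJ)/def2-SVP in the gas phase that comes to 29.9 kcal/mol. Next to it stands a barrier in electronic energy above the complex of the two partners at ωB97M-V/def2-TZVP//B3LYP-D3(BJ)/def2-SVP in the gas phase that comes to 30.4 kcal/mol.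

How far have the two forming bonds come at the transition state? The two forming bonds have made 39% of their change in bond order at the transition state, on average: by that measure (under 40% early, over 60% late) it is early; where it lies on the way, in per cent of the stretch, is another measure. Along the path the bonds change in one stage.

Back to C9 with C6 and N3 with N2, beyond the transition state, where at 98% of the stretch of the path in which the bonds change the electronic energy at B3LYP-D3(BJ)/def2-SVP in the gas phase is 0.5 kcal/mol below the complex of the two partners, with C9-C6 at 1.55 Å (bond order 0.96), N3-N2 at 1.41 Å (1.07). The point at 98% of that stretch is not the path's end: its energy stands 5.0 kcal/mol above the minimum at the product end of the path. The path as a whole carries a reaction energy in electronic energy between the minima at the two ends of the path at B3LYP-D3(BJ)/def2-SVP in the gas phase that comes to -5.5 kcal/mol.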